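Study notes on this one. The step as drawn: `[N-:3]=[N+:7]=[O:8].c1cc(C[C:1]#[CH:5])co1>>c1cc(C[c:1]2[n:3][n:7][o:8][cH:5]2)co1`. In the alkyne, C1 is the internal carbon and carries a methylene that ties it to a furan ring. C5 is the terminal carbon and carries one hydrogen. The other molecule is a chain of three atoms, N3, N7 and O8, drawn with a formal minus charge on N3, a formal plus charge on N7 and no formal charge on O8.

The step drawn here, read from left to right, is a 1,3-dipolar cycloaddition of nitrous oxide to an alkyne.

Two bonds form: N3-C1, joining the nitrogen end of the chain to the carbon with the methylene, and O8-C5, joining the oxygen end to the carbon with the hydrogen. C1-C5 is drawn triple in the alkyne, while N3-N7 and N7-O8 are drawn double in the chain. New in the product is a five-membered ring of C1, N3, N7, O8 and C5, where C1 bears the methylene and C5 bears its hydrogen, and the formal charges on N3 and N7 are gone.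

Both barriers start from the separated molecules; B3LYP-D3(BJ)/def2-SVP, gas phase, is the level of geometries, harmonic frequencies and energies alike; in this class two molecules meet at the saddle point. No vibration is ever at rest; what all of them keep at absolute zero is the zero-point energy, and its change enters the barrier. This step has an electronic barrier of 22.8 kcal/mol; with zero-point energy it stands at 23.5 kcal/mol: a correction of +0.7 kcal/mol. Four in five corrections among 119 counted steps of this class fall between +0.5 kcal/mol and +0.7 kcal/mol; the median is +0.6 kcal/mol; the step told here lies at the upper end of that range. Add 0.6 kcal/mol to a further step's electronic barrier to estimate its barrier with zero-point energy; of the class's counted steps at least four in five lay within the margin, 0.1 kcal/mol. On this step the rule predicts 23.4 kcal/mol, the calculation finds 23.5 kcal/mol, 0.1 kcal/mol away, inside the margin.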